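Start with what the drawings give. The two reactants are `CC(C)O/C=[C:4]1\[CH2:9][C:7](=O)[O:1]1`, with its isopropoxy group, and `O=[C:7]1[CH2:9]/[C:4](=C\OC(F)(F)F)[O:1]1`, with its trifluoromethoxy group. Each is drawn with a four-membered ring. O1 joins C4 to the carbonyl carbon C7, and the methylene carbon C9 sits between C7 and C4. C4 also carries an exocyclic double bond to a carbon that bears the alkoxy oxygen. That alkoxy group is the one change between the two reactions. It stands on the carbon next to C4, and that carbon is on the list of no bond that changes. The isopropoxy reaction as drawn is `CC(C)O/C=[C:4]1\[CH2:9][C:7](=O)[O:1]1>>CC(C)OC=[C:4]=[O:1].O=[C:7]=[CH2:9]`, and the other member runs the same way. C9-C4 breaks and C7-O1 breaks. C7 and C9 leave as ketene, and C4 and O1 leave as the ketene that keeps the alkoxy arm.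

The forecaster reasoned that C9-C4 would stretch ahead of C7-O1. It reasoned that C4 would then turn cationic and share that charge with the alkoxy-bearing carbon. It thought the isopropoxy oxygen would feed electrons into that site. It judged that the trifluoromethoxy group would do so much less. The forecaster concluded that the isopropoxy member would have the lower barrier by a clear gap.

Unless something else is named, an energy here is an electronic energy at ωB97M-V/def2-TZVP on geometries from B3LYP-D3(BJ)/def2-SVP in the gas phase, and a barrier is counted from the reactant at its lowest located minimum. The blind forecast that the isopropoxy member would have the lower barrier does not hold: the barrier in electronic energy above the reactant at its lowest located minimum at ωB97M-V/def2-TZVP//B3LYP-D3(BJ)/def2-SVP in the gas phase for the trifluoromethoxy member, 44.4 kcal/mol, is lower than that for the isopropoxy member, 52.2 kcal/mol. On the size of the gap, the blind forecast of 3.0 kcal/mol for the gap by which the isopropoxy member would lie below the other, both barriers taken in electronic energy above the reactant at its lowest located minimum at ωB97M-V/def2-TZVP//B3LYP-D3(BJ)/def2-SVP in the gas phase, came out 10.8 kcal/mol too large. Going from the trifluoromethoxy member to the isopropoxy member, the barrier in electronic energy above the reactant at its lowest located minimum at ωB97M-V/def2-TZVP//B3LYP-D3(BJ)/def2-SVP in the gas phase of the isopropoxy member lies 7.8 kcal/mol above that of the trifluoromethoxy member.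

Now the transition states. The bond orders are of Wiberg's kind, in the IAO basis, at B3LYP-D3(BJ)/def2-SVP. The alkoxy-bearing carbon is attached to C4. The bond to ask about is then C9-C4, with C7-O1 beside it. The calculation has lengths of 1.60 Å for C9-C4 and 2.43 Å for C7-O1 at the transition state of the isopropoxy member, beside lengths of 1.63 Å for C9-C4 and 2.39 Å for C7-O1 at the transition state of the trifluoromethoxy member. The two members are about the same in the C9-C4 distance, the mean share of their change in bond order that the two breaking bonds have made and the synchronicity, all at the transition state. Turning to C7-O1 alone, C7-O1 at the transition state of the isopropoxy member, 2.43 Å, is longer than that bond at the transition state of the trifluoromethoxy member, 2.39 Å. Inside each structure, C7-O1 is further along than C9-C4 at the transition state of the isopropoxy member, and at the transition state of the trifluoromethoxy member, C9-C4 is less advanced than C7-O1. The blind forecast that C9-C4 would stretch ahead of C7-O1 does not hold in either member. Along the path, the transition state is central in both members. Where the step ends, the reaction energy in electronic energy between the separate, relaxed molecules of the two sides at ωB97M-V/def2-TZVP//B3LYP-D3(BJ)/def2-SVP in the gas phase for the trifluoromethoxy member, 35.0 kcal/mol, is lower than that for the isopropoxy member, 36.3 kcal/mol. A second pair of barriers stands beside these: the barrier in electronic energy above the reactant at its lowest located minimum at B3LYP-D3(BJ)/def2-SVP in the gas phase for the trifluoromethoxy member, 44.1 kcal/mol, is lower than that for the isopropoxy member, 49.3 kcal/mol.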